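I begin with what the two channels share. Both begin at one reactant, `C=[C:6]1N=[CH:7][O:5][C:4]1=O`. It is a ring of five atoms. C6 carries the methylene group outside the ring and is bonded to the ring nitrogen and to C4. C4 is the carbonyl carbon and is bonded to O5. O5 is bonded to C7, and C7 is double-bonded to the nitrogen. Both channels break C4-C6. In both, the reacting atoms form a ring of four atoms at the saddle point. That is the common ground.

Now the fork. I take channel 2 as `C=[C:6]1N=[CH:7][O:5][C:4]1=O>>O=[C:4]=[O:5].C=[C:6]1N=[CH:7]1`. Besides C4-C6, the bond C7-O5 breaks. The bond C6-C7 forms. C4 and O5 go off in carbon dioxide, `O=C=O`, and a ring of three atoms remains, `C=C1C=N1`.

Channel 1 reads `C=[C:6]1[N:1]=[CH:7]O[C:4]1=O>>C=[C:6]=[N:1][CH:7]1O[C:4]1=O`. Here nothing is expelled. C4-C7 forms, which gives a ring of three atoms made of C7, C4 and the ring oxygen. C6-N1 rises to a double bond. C7-N1 drops to a single bond. The product is one molecule, `C=C=NC1OC1=O`.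

My questions are these. How far have the bonds come at each saddle point? How evenly do they change? How high is each barrier?

A word on terms: by bond order is meant the Wiberg bond order in the IAO basis, by charge the IAO charge, at B3LYP-D3(BJ)/def2-SVP on the data set's geometries.

Channel 2 comes under the lens now. The calculation gives that on average the three forming and breaking bonds stand at 52% of their change in bond order at the transition state of channel 2. On its position, the transition state of channel 2 is central. Which of the three bonds holds back? The calculation finds that at the transition state of channel 2, C4-C6 is less advanced than C6-C7, and at the transition state of channel 2, C7-O5 is further along than C4-C6. The charges I note are 0.52 e on C4 at the transition state of channel 2 and -0.54 e on O5.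

I turn to channel 1. The calculation gives that on average the two forming and breaking bonds stand at 62% of their change in bond order at the transition state of channel 1. On its position, the transition state of channel 1 is late. On the carbonyl carbon the calculation puts 0.41 e on C4 at the transition state of channel 1.

Next I need energies. The convention is this: barriers are counted from the reactant as the data set optimised it on its own; unless something else is named they are given in electronic energy, in the gas phase, at B3LYP-D3/TZVP. The energies are the RGD1 data set's own, at B3LYP-D3/TZVP; the set assigned each saddle point to its reaction with a trained classifier and reports no path followed from any of them at a DFT level; bond orders and charges are ours, at B3LYP-D3(BJ)/def2-SVP on the data set's geometries.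

How high are the two barriers? The calculation finds that from channel 1 to channel 2 the barrier in electronic energy at B3LYP-D3/TZVP in the gas phase (above the reactant as the data set optimised it on its own) goes down by 16.2 kcal/mol, from 102.3 kcal/mol to 86.1 kcal/mol. The verdict of the calculation is that channel 2 is favoured over channel 1, of the channels that the data set holds from this reactant.

What sets the two saddle points apart? I ask one thing at a time. How evenly do the bonds change? The calculation finds that the synchronicity at the transition state of channel 2, 0.65, is smaller than that at the transition state of channel 1, 0.80. C7 takes a new carbon partner in both channels. What charge does it carry? The calculation gives that the charge on C7 at the transition state of channel 1, 0.12 e, and that at the transition state of channel 2, 0.14 e, are about the same. And how do the product sides compare? By the calculation, the reaction energy in electronic energy at B3LYP-D3/TZVP in the gas phase (between the molecules of the two sides, each as the data set optimised it on its own) on channel 2, 37.2 kcal/mol, is lower than that on channel 1, 46.8 kcal/mol.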